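`CC(=O)[N-:8]/[N+:7](C)=[N:2]/C(F)(F)F.FC(F)(F)[C:1]#[CH:9]`

What stands on the reacting atoms? An acetyl group sits on N8, a methyl group on N7 and a trifluoromethyl group on N2, and these three nitrogens make up one open chain, with N7 in the middle. The other molecule is a terminal alkyne: C1 carries a trifluoromethyl group and C9 carries the hydrogen. The step as drawn is `CC(=O)[N-:8]/[N+:7](C)=[N:2]/C(F)(F)F.FC(F)(F)[C:1]#[CH:9]>>CC(=O)[N:8]1[N:7](C)[N:2](C(F)(F)F)[CH:9]=[C:1]1C(F)(F)F`.

How are the electrons drawn in the chain? N8 bears a formal negative charge, N7 bears a formal positive charge, and N7 is double-bonded to N2. The chain as a whole carries no net charge. The alkyne has no formal charges, and its C1 and C9 are triply bonded.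

Which atoms meet? The two ends of the chain bond to the two alkyne carbons. N2, with its trifluoromethyl group, ends up on C9, the carbon with the hydrogen. N8, with its acetyl group, ends up on C1, the carbon with the second trifluoromethyl group.

What changes in the bonds? N2-C9 forms and N8-C1 forms. N2-N7 drops to a single bond, and C9-C1 drops to a double bond. The formal charges on N7 and N8 are absent from the product, which is a five-membered ring of N8, N7, N2, C9 and C1. Every substituent stays on the atom that carried it, and C9 keeps its hydrogen.

What does the saddle point look like? There the reacting atoms form a ring of five atoms.

Energies are electronic, at B3LYP-D3(BJ)/def2-SVP; the barrier is counted from the complex of the two partners; each number in a solvent rests on single points at the gas-phase geometries and is set against the gas phase; 0.5 kcal/mol or less counts as about the same.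

The calculation gives this ring closure a barrier of 14.9 kcal/mol in the gas phase.

The conductor-like model raises the barrier by 0.5 kcal/mol in acetonitrile and raises it by 0.2 kcal/mol in toluene: both count as about the same as in the gas phase.

SMD raises the barrier by 0.5 kcal/mol in acetonitrile and lowers it by 0.1 kcal/mol in toluene: both count as about the same as in the gas phase.

Which of the two continuum models is used, the conductor-like one or SMD, moves the barrier by no more than 0.5 kcal/mol for either solvent.

Charges are IAO charges.

The labelled atoms are the chain nitrogens N2, N7 and N8 and the alkyne carbons C1 and C9: at them N2-C9 and N8-C1 form, N2-N7 drops to a single bond and C9-C1 drops to a double bond.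

At the transition state the labelled atoms bear 0.21 e less charge, signs aside, than at the reactant end of the path.

Of every 100 steps computed alike whose labelled atoms bear over 0.10 e less charge, signs aside, at the transition state, acetonitrile in the conductor-like model lowers the barrier in 31, leaves it about the same in 36 and raises it in 33: this step is one of the 36 with about the same barrier; in SMD acetonitrile leaves this step's barrier about the same.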